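Which bonds have to be made and broken in this step: `[CH:8]#[N+:1][NH-:3].CCO[C:9](C)=[CH2:4]>>CCO[C@@:9]1(C)[NH:3][N:1]=[CH:8][CH2:4]1`?

The step drawn here, read from left to right, is a 1,3-dipolar cycloaddition of a nitrile imine to an alkene.

Two bonds are new on the product side: C8-C4 and N3-C9. No bond breaks outright; what is lost is multiple bonding. C4-C9 drops to a single bond, and C8-N1, a triple bond on the left, is a double bond on the right. On the left stands `[CH:8]#[N+:1][NH-:3]`, a chain of three heavy atoms: C8 carries one hydrogen, N1 the formal positive charge, and N3 one hydrogen and the formal negative charge. Its partner `[CH2:4]=[C:9](C)OCC` has a methylene end, C4, and bears an ethoxy group and a methyl group at C9. On the right stands `CCO[C@:9]1(C)[CH2:4][CH:8]=[N:1][NH:3]1`, which has no formal charges. This product is a ring of five atoms. In it, C9 is bonded to N3, C4, the ethoxy oxygen and the methyl carbon, and it is drawn as a stereocentre.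

The energies are electronic, in the gas phase; only the level of the energy changes: the geometries are those of B3LYP-D3(BJ)/def2-SVP; each reaction energy is taken between the separate, relaxed molecules of the two sides. The reaction energy of this step is -56.2 kcal/mol at B3LYP/def2-SVP, -62.6 kcal/mol at B3LYP-D3(BJ)/def2-SVP: a shift of -6.4 kcal/mol. Over 323 counted steps of this class, shifts run from -9.2 kcal/mol to -5.6 kcal/mol in eight cases of ten, with a median of -7.1 kcal/mol; among those counted, this step lies inside that span. For a further step of this class, the reaction energy at B3LYP-D3(BJ)/def2-SVP is estimated as the one at B3LYP/def2-SVP less 7.1 kcal/mol, usually to within 2.1 kcal/mol (how far the span above reaches from its median); that margin is on the change of level alone. Applied to this step, the rule turns -56.2 kcal/mol into -63.3 kcal/mol (less 7.1 kcal/mol); at B3LYP-D3(BJ)/def2-SVP the calculation gives -62.6 kcal/mol; the difference, 0.7 kcal/mol, is inside the margin.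

How often such an estimate holds was counted on some computed cases of the class; for further cases it may hold less often.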